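`[CH:2]#[N+:3][O-:6].CO[C:9]1=[CH:8]C(=O)CCC1`

What does a bromine atom in place of the hydrogen on C2 do to the addition of `[CH:2]#[N+:3][O-:6]` across the ring double bond of `CO[C:9]1=[CH:8]C(=O)CCC1`?

Both reactions use the same ring partner, `CO[C:9]1=[CH:8]C(=O)CCC1`, with its methoxy group on C9 and its ketone carbon joined to C8. Both also make the same two new bonds: C2-C8 and O6-C9 form. As drawn, C8-C9 drops to a single bond, and C2-N3 goes from a triple to a double bond. The atoms C2, N3, O6, C9 and C8 close a ring of five, and the six-membered carbon ring stays in place beside it.

The one difference lies in the other partner, `[CH:2]#[N+:3][O-:6]` in the hydrogen member and `[O-:6][N+:3]#[C:2]Br` in the bromo member. The group sits directly on C2, an atom that gains a bond, and it stays there in the product `CO[C@@]12CCCC(=O)[C@@H]1C(Br)=NO2`. Three questions are open. How high is each barrier? How far has each bond come at each transition state? Where does each reaction end?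

Throughout, energies are given in electronic energy at ωB97M-V/def2-TZVP//B3LYP-D3(BJ)/def2-SVP in the gas phase, unless something else is named, and a barrier is counted from the separated molecules. In the calculation, going from the hydrogen member to the bromo member lowers the barrier in electronic energy above the separated molecules at ωB97M-V/def2-TZVP//B3LYP-D3(BJ)/def2-SVP in the gas phase by 3.9 kcal/mol, from 14.3 kcal/mol to 10.4 kcal/mol.

Now the two transition states, where bond orders are Wiberg bond orders in the IAO basis and charges are IAO charges, at B3LYP-D3(BJ)/def2-SVP. The varied group stands on C2. The bond to ask about next is C2-C8. How far has it come in each member? Computed from the optimised structures, C2-C8 has covered 31% of the way to its product bond order at the transition state of the hydrogen member, and C2-C8 has covered 26% of the way to its product bond order at the transition state of the bromo member. As for the place on the path, the transition state is early in both members.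

The other new bond is O6-C9, and the atoms at the two ends of the new bonds each carry a charge. How do the two members compare on these? The two members are about the same in the share of its change in bond order that O6-C9 has made, the charge on C2, the charge on O6, the charge on C8 and the charge on C9, all at the transition state.

What happens at the end of the step? Between the two sides of each reaction, the calculation has this comparison: the reaction energy in electronic energy between the separate, relaxed molecules of the two sides at ωB97M-V/def2-TZVP//B3LYP-D3(BJ)/def2-SVP in the gas phase for the bromo member, -51.5 kcal/mol, is lower than that for the hydrogen member, -44.4 kcal/mol.

One further question remains: what does the level of theory do to the pair of barriers? The barrier in electronic energy above the separated molecules at B3LYP-D3(BJ)/def2-SVP in the gas phase for the bromo member, 5.3 kcal/mol, is lower than that for the hydrogen member, 9.9 kcal/mol.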